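I start from the drawing: `CS[C@H]1[C@@H](C)[C@@H:2]2[C:8](=O)[O:5][C@H:3]1[CH:6]=[CH:9]2>>O=[C:8]=[O:5].CS[C@H]1[C@@H](C)[CH:2]=[CH:9][CH:6]=[CH:3]1`. C8 carries the carbonyl oxygen and is bonded to the ring oxygen O5. O5 is bonded to C3. C2 and C3 are the two bridgehead carbons, and C6 and C9 share the double bond between them. The carbon next to C3 bears the methylthio group. The carbon next to C2 bears the methyl group.

Now the bonds. Two bonds break: C2-C8 and C3-O5. O5-C8 rises to a double bond, and that unit leaves the ring system. C2-C9 rises to a double bond, C6-C3 rises to a double bond, and C9-C6 drops to a single bond. The six-membered carbon ring stays. As drawn, from left to right, this step is a retro-Diels-Alder loss of carbon dioxide from the bicyclic adduct of a 2-pyrone and an alkene.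

I fix the geometries next. The saddle point and the minima on both sides were optimised at B3LYP-D3(BJ)/def2-SVP. Every other level is a single point on those geometries. What is open? How high is the saddle point above the reactant at each level? What energy separates the two sides at each level? How large is the shift between levels? I take them one at a time. What follows is electronic energy at B3LYP-D3(BJ)/def2-SVP in the gas phase wherever nothing else is named, with each barrier counted from the reactant at its lowest located minimum.

I begin with the geometry's own level. The calculation gives a barrier of 31.6 kcal/mol in electronic energy above the reactant at its lowest located minimum at B3LYP-D3(BJ)/def2-SVP in the gas phase. For the two sides I note a reaction energy of -7.0 kcal/mol in electronic energy between the separate, relaxed molecules of the two sides at B3LYP-D3(BJ)/def2-SVP in the gas phase.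

I keep the basis set and turn to B3LYP/def2-SVP. Here I write down a barrier of 32.6 kcal/mol in electronic energy above the reactant at its lowest located minimum at B3LYP/def2-SVP//B3LYP-D3(BJ)/def2-SVP in the gas phase. The two sides come with a reaction energy of -11.7 kcal/mol in electronic energy between the separate, relaxed molecules of the two sides at B3LYP/def2-SVP//B3LYP-D3(BJ)/def2-SVP in the gas phase.

Now I change both functional and basis set and turn to PBE0-D3(BJ)/def2-TZVP. This single point carries a barrier of 35.3 kcal/mol in electronic energy above the reactant at its lowest located minimum at PBE0-D3(BJ)/def2-TZVP//B3LYP-D3(BJ)/def2-SVP in the gas phase. For the two sides I note a reaction energy of -3.7 kcal/mol in electronic energy between the separate, relaxed molecules of the two sides at PBE0-D3(BJ)/def2-TZVP//B3LYP-D3(BJ)/def2-SVP in the gas phase.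

One question remains: how far apart do the barriers at the two dispersion-corrected levels lie? From B3LYP-D3(BJ)/def2-SVP to PBE0-D3(BJ)/def2-TZVP//B3LYP-D3(BJ)/def2-SVP the barrier, counted from the reactant at its lowest located minimum, rises by 3.7 kcal/mol; both barriers are in electronic energy in the gas phase.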